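How does the step `C[B:7](C)[O:5][C:1](c1ccccc1)=[CH2:8].[CH2:4]=[O:2]>>C[B:7](C)[O:2][CH2:4][CH2:8][C:1](c1ccccc1)=[O:5]` run, bond by bond, and how high is its barrier?

Start with the bonds that have to be made and broken: C8-C4 forms, B7-O2 forms, and O5-B7 breaks. As drawn, from left to right, this step is an aldol addition of a boron enolate to an aldehyde over a ring of six in which boron passes from the enolate's oxygen to the aldehyde's. Partner A is `[CH2:8]=[C:1]([O:5][B:7](C)C)c1ccccc1`, which bears C1, O5, B7 and C8, and partner B is `[CH2:4]=[O:2]`, which bears O2 and C4.

Now read the drawing. On partner A, C1 carries a phenyl ring, O5 and the methylene end C8, and B7 carries two methyl groups. On partner B, C4 is a methylene carbon double-bonded to O2. Along the way, C1-O5 rises to a double bond, C8-C1 drops to a single bond, and O2-C4 drops to a single bond.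

That leaves open questions. How long are the three bonds at the transition state, and where does boron stand between its two oxygens? At that point the reacting atoms form a ring of six atoms, in a chair. The optimised saddle point, with a single imaginary frequency of 125i cm-1, has C8-C4 at 2.75 Å and B7-O2 at 1.73 Å and O5-B7 at 1.46 Å at the transition state. For comparison, the new bonds stand at a C8-C4 distance of 1.52 Å at the product end of the path and a B7-O2 distance of 1.37 Å.

To compare the bonds on one scale, we use bond orders, and charges are IAO charges and bond orders are Wiberg bond orders in the IAO basis, at B3LYP-D3(BJ)/def2-SVP. Which of the new bonds has come further? At the transition state, B7-O2 is further along than C8-C4. How far has each bond travelled? In the calculation, C8-C4 has made 10% of its change in bond order at the transition state, B7-O2 has made 40% of its change in bond order, and O5-B7 has made 23% of its change in bond order. Where between reactant and product does this point lie? The transition state is early. On average the three forming and breaking bonds stand at 24% of their change in bond order at the transition state.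

Energies come next, and unless something else is named, barriers are counted from the separated molecules and given in enthalpy, in the gas phase, at ωB97M-V/def2-TZVP//B3LYP-D3(BJ)/def2-SVP. What does it cost to bend each partner into shape? In the calculation, the electronic distortion energy of partner A at B3LYP-D3(BJ)/def2-SVP in the gas phase, 20.0 kcal/mol, is larger than that of partner B, 1.4 kcal/mol. Set against this cost is an electronic interaction energy of -24.6 kcal/mol between the two distorted partners at the transition state at B3LYP-D3(BJ)/def2-SVP in the gas phase.

How high is the climb? It comes out as a barrier of 1.5 kcal/mol in enthalpy above the separated molecules at ωB97M-V/def2-TZVP//B3LYP-D3(BJ)/def2-SVP in the gas phase. Also computed is a barrier of 4.9 kcal/mol in enthalpy above the complex of the two partners at ωB97M-V/def2-TZVP//B3LYP-D3(BJ)/def2-SVP in the gas phase.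

Where does the step end? For the product `CB(C)OCCC(=O)c1ccccc1`, the calculation gives a reaction energy that comes to -31.4 kcal/mol in enthalpy between the separate, relaxed molecules of the two sides at ωB97M-V/def2-TZVP//B3LYP-D3(BJ)/def2-SVP in the gas phase.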